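Let us begin with what the forecaster has on the board and what stays hidden. It sees the reactant `C/[CH:1]=[C:4](\N)[C:6](C)(O)[NH:7]C`, the product `C[CH:1](/[C:4](N)=[C:6](\C)O)[NH:7]C`, the list of bonds that change and the method; it sees no energy, no length and no geometry from the calculation. We read the same drawings. N7 carries a methyl group and a hydrogen and is bonded to C6, which also bears a methyl group and a hydroxyl group. C4 carries an amino group and is joined by a double bond to C1. In the product N7 stands on C1. C1-N7 forms and N7-C6 breaks, and the reacting atoms C1, C4, C6 and N7 make a ring of four atoms at the transition state.

Now the reasoning from the drawings alone. The forecaster reasoned that an amino group walking across a three-carbon frame in a single event has no easy orbital route, so the barrier should be high. It thought that the hydroxyl group on C6 would steady positive character growing there as the nitrogen leaves. The forecaster argued that the lone pair on N7 would let the nitrogen bridge both carbons as a donor, which should make the shift cheaper than that of a migrating carbon. For the geometry, the forecaster expected both bonds to nitrogen to be stretched well beyond their normal lengths, and it expected the forming one to be slightly the longer because the hydroxyl group would help the breaking one along. The forecaster judged the two minima to be of comparable stability, so the transition state should sit midway, with the nitrogen nearly symmetric between its two carbons.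

We turn to the optimised saddle point, and we start with geometry. At the start of the path the molecule has an N7-C6 distance of 1.45 Å at the reactant end of the path, and at the far side it has a C1-N7 distance of 1.47 Å at the product end of the path. Between them, the new contact shows a C1-N7 distance of 1.78 Å at the transition state. On that distance, the forecast of 2.10 Å for C1-N7 came out 0.32 Å too long. The bond that is being given up shows an N7-C6 distance of 1.70 Å. The forecast of 2.05 Å for N7-C6 came out 0.35 Å too long.

How does the motion across the saddle divide between the two bonds? The vibration there has a single imaginary frequency of 508i cm-1, and C1-N7 makes up 83% of the stretching of the two forming and breaking bonds in the imaginary mode.

Next we ask how far each bond has come, and for that we need a convention: the charges are IAO charges and the bond orders are of Wiberg's kind, in the IAO basis, at B3LYP-D3(BJ)/def2-SVP. By that measure C1-N7 stands at 63% of its change in bond order at the transition state, while N7-C6 stands at 32% of its change in bond order. For the pair, the two forming and breaking bonds have made 48% of their change in bond order on average. As to where the saddle point lies on the path, the blind forecast that the transition state would be central holds: this is a central transition state.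

The carbon frame deserves a look as well. We find C1-C4 with a bond order of 1.21 at the transition state and C4-C6 with a bond order of 0.99.

Only the energies remain on the board. A word on bookkeeping: what follows is electronic energy at M06-2X/def2-TZVP on geometries from B3LYP-D3(BJ)/def2-SVP in the gas phase wherever nothing else is named, with each barrier counted from the minimum at the reactant end of the path. The two ends of the path are separated by a reaction energy of 5.6 kcal/mol in electronic energy between the minima at the two ends of the path at M06-2X/def2-TZVP//B3LYP-D3(BJ)/def2-SVP in the gas phase. At this level the minima lie further apart in energy than the forecaster's guess of comparable stability suggested. For the height of the pass, on the geometries optimised at B3LYP-D3(BJ)/def2-SVP, the saddle point's and those of the minima on both sides, the barrier in electronic energy above the minimum at the reactant end of the path in the gas phase comes to 68.6 kcal/mol at B3LYP-D3(BJ)/def2-SVP, 69.8 kcal/mol at ωB97M-V/def2-TZVP and 71.9 kcal/mol at M06-2X/def2-TZVP. Set against that value, the blind forecast of 38.0 kcal/mol for the barrier in electronic energy above the minimum at the reactant end of the path at M06-2X/def2-TZVP//B3LYP-D3(BJ)/def2-SVP in the gas phase came out 33.9 kcal/mol too low.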